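Bonds to make and break in `C[C:1]([CH3:5])=[CH:4][N-:10][N+:8]#[C:9]c1ccccc1F>>C[C:1](=[CH2:5])/[CH:4]=[N:10]\[N:8]=[CH:9]\c1ccccc1F`: H5-C9 forms and H5-C5 breaks. As drawn, from left to right, this step is a [1,6] shift of hydrogen from a methyl group, cis to the dipole on the far carbon of the vinyl group, to the nitrile carbon of an N-vinyl nitrile imine, giving an azine. This shift is one of two rival steps of this nitrile imine, and this calculation does not show it to beat the other, ring closure to a 4H-pyrazole.

In the reactant `C[C:1]([CH3:5])=[CH:4][N-:10][N+:8]#[C:9]c1ccccc1F`, C1 carries two methyl groups, and the one whose carbon is labelled C5 holds H5. C1 is double-bonded to C4, a carbon with one hydrogen. C4 is attached to N10, which bears the formal negative charge, and N10 is attached to N8, which bears the formal positive charge. N8 is triple-bonded to C9, and C9 carries a fluorophenyl ring, its fluorine on the ortho carbon, and no hydrogen. H5 passes from C5 to C9, across the chain C5, C1, C4, N10, N8, C9. In the product `[CH2:5]=[C:1](C)/[CH:4]=[N:10]\[N:8]=[CH:9]\c1ccccc1F`, an azine with no formal charges, C5 is a methylene end: C5-C1 rises to a double bond, and C1-C4 drops to a single bond. C4-N10 rises to a double bond. N8-C9 is drawn double, down from triple, and C9 now holds the former H5 beside the fluorophenyl ring.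

The barriers told here are electronic energies, all at B3LYP-D3(BJ)/def2-SVP; every structure stays as optimised in the gas phase; a solvent model changes the energy alone; the zero of every barrier is the reactant at its lowest located minimum. The barrier of this step is 24.9 kcal/mol in the gas phase, 24.0 kcal/mol in a conductor-like polarizable continuum model of acetonitrile, and the shift is -0.9 kcal/mol. Looking at all 99 counted steps of this class, this change of medium moves the barrier by -0.7 kcal/mol in the median; -1.1 kcal/mol to -0.3 kcal/mol covers eight of ten steps; this step is one of the counted; it lies within that span. Where a further step of this class comes in, the barrier in the conductor-like model of acetonitrile is estimated as the one in the gas phase less 0.7 kcal/mol, in most cases within 0.4 kcal/mol, the farthest that the span runs from its median; the margin speaks of the shift alone and leaves open whether the continuum model is right; the margin of this class is larger than half of its median shift (0.4 kcal/mol against 0.7 kcal/mol): in eight of ten counted steps the barrier shifts the same way, by -1.1 kcal/mol at one end and -0.3 kcal/mol at the other, so the class gives the direction and not the size. On the present step 24.9 kcal/mol less 0.7 kcal/mol comes out at 24.2 kcal/mol; the calculation in the conductor-like model of acetonitrile gives 24.0 kcal/mol; the gap, 0.2 kcal/mol, lies inside the margin; had nothing been taken off, 0.9 kcal/mol would lie between the two.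

How often such an estimate holds was counted on some computed cases of the class; for further cases it may hold less often.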